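Let us look at what sits around the reacting atoms in `O[C@@]12[C@@H](c3c(cc(O)cc3)OC1)c1cc(OC)c(OC[CH:6]=[CH2:8])[c:7]c1C2>>c1(OC)cc2c(C[C@@]3([C@H]2c2ccc(O)cc2OC3)O)[c:7]2[CH2:8][CH:6]COc21`. C7 is a ring carbon drawn as a radical centre, on the benzene ring that also carries the methoxy group. Its neighbour on that ring bears the ether oxygen of an allyl group. From that oxygen a methylene leads to C6, and C6 is double-bonded to the terminal carbon C8. This is a six-membered ring closure by an aryl radical on an allyl group. We see one new bond, C8-C7, and C8-C6 drops to a single bond. In the product, C6 carries the radical centre.

What should we look for here? The forecaster reasoned that aryl radicals were very reactive and that the intrinsic barrier should be small. It argued that the short tether through the ether oxygen would hinder the approach to C8. The forecaster thought the closure would have to tuck the alkene into the ring and pay for twisting the allyl group. From these two pulls it guessed a value for the barrier. Since the step should release so much energy, the forecaster expected the forming bond to remain long at the transition state.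

Now we turn to the transition state. The computed structure shows C8-C7 of length 2.33 Å in the transition state. The forecast of 2.32 Å for C8-C7 turned out 0.01 Å too short. For the alkene carbons we have C8-C6 at 1.32 Å at the path's start, C8-C6 at 1.34 Å at the saddle and C8-C6 at 1.48 Å in the path's last minimum. The ring closure gives C8-C7 of length 1.51 Å at the product end.

How high is the climb? We need our terms on the board: barriers start from the starting minimum, in gas-phase electronic energy. The origin of the energies and geometries is the neural network potential OrbMol v2. For this closure we write down a barrier of 7.2 kcal/mol. The blind guess of 8.0 kcal/mol for the barrier came out 0.8 kcal/mol too high. And where does the step finish? The computation finds a reaction energy of -38.9 kcal/mol between the two end minima. One initial conformer lies behind the barrier. The potential was fitted to ωB97M-V/def2-TZVPD.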